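The problem as it is set concerns the single step `C[C:1](C[N:4](N)[CH3:9])=[O:5]>>C[C:1]1([O:5][CH3:9])C[N:4]1N`, in which the reactant `CC(=O)CN(C)N` gives the product `COC1(C)CN1N`. How high is the barrier of this step, and what is its reaction energy? On the convention of the answer: energies are given in electronic energy at B3LYP-D3/TZVP in the gas phase, unless something else is named, and a barrier is counted from the reactant as the data set optimised it on its own. Bond orders and charges are ours, at B3LYP-D3(BJ)/def2-SVP on the geometries of the RGD1 data set; the energies are that set's own, at B3LYP-D3/TZVP; the set assigned the saddle point to this reaction with a trained classifier, and it reports no path followed from it at a DFT level.

The solution begins with the drawn structures. In the reactant, N4 bears the methyl carbon C9, an amino group and a methylene group, and that methylene group is bonded to the carbonyl carbon C1. C1 also bears a methyl group and the doubly bonded O5. In the product, N4, C1 and the methylene carbon make up a ring of three atoms, O5 bears C9, and N4 keeps its amino group. Setting the two pictures side by side gives the list of changes. N4-C1 forms. C9-O5 forms. C9-N4 breaks. C1-O5 drops to a single bond. The four reacting atoms N4, C1, O5 and C9 form a ring of four atoms at the transition state, and the product side is one molecule.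

A solver then has to ask what such a saddle point costs and what it looks like. The forecaster reasoned that the methyl transfer is the demanding part, since the migrating carbon would sit between its old and its new partner with both bonds stretched. It argued that a carbon of this kind would be poorly stabilised, and that the small ring would force a bent arrangement around it. The forecaster thought that the closing three-membered ring would add to the cost. It judged that the carbonyl group and the neighbouring amino group could give some help, but that neither could make up for the bent transfer. From this the forecaster expected a high barrier. It also expected the ring bond from nitrogen to carbon to be largely made at the transition state, and it expected the new bond from carbon to oxygen to be long there, since the methyl transfer should come after the ring closure.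

On the height of the step, the calculation gives a barrier of 89.8 kcal/mol in electronic energy at B3LYP-D3/TZVP in the gas phase (above the reactant as the data set optimised it on its own). On that barrier: the blind forecast of 58.0 kcal/mol for the barrier in electronic energy at B3LYP-D3/TZVP in the gas phase (above the reactant as the data set optimised it on its own) lies 31.8 kcal/mol under the calculated value.

The next question is the geometry of the four-membered arrangement. The calculated saddle point shows lengths of 1.53 Å for N4-C1 and 2.12 Å for C9-O5 and 2.14 Å for C9-N4 at the transition state. On the ring-closing bond: the forecast of 1.85 Å for N4-C1 is 0.32 Å longer than the calculated value. On the bond from the methyl carbon to oxygen: the forecast of 2.05 Å for C9-O5 is 0.07 Å shorter than the calculated value and counts as a hit.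

How far has each bond changed at this one picture? A word on the quantities used: the charges are IAO charges and the bond orders are of Wiberg's kind, in the IAO basis, at B3LYP-D3(BJ)/def2-SVP on the data set's geometries. For the ring closure, N4-C1 has made 82% of its change in bond order at the transition state, and for the new bond to oxygen, C9-O5 has made 43% of its change in bond order. For the bond that is given up, C9-N4 has made 59% of its change in bond order. The calculation finds that at the transition state, N4-C1 is further along than C9-O5, and that at the transition state, C9-N4 is further along than C9-O5. The carbonyl bond appears in the calculation as C1-O5 with a bond order of 1.19 at the transition state. For the position of the whole, on average the three forming and breaking bonds stand at 61% of their change in bond order, and the saddle point is late.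

There remains the balance between the two sides. The calculation gives a reaction energy in electronic energy at B3LYP-D3/TZVP in the gas phase (between the molecules of the two sides, each as the data set optimised it on its own) that comes to 30.1 kcal/mol. For the back reaction it gives a reverse barrier of 59.7 kcal/mol in electronic energy at B3LYP-D3/TZVP in the gas phase (above the product as the data set optimised it on its own).

The answer: a barrier of 89.8 kcal/mol in electronic energy at B3LYP-D3/TZVP in the gas phase (above the reactant as the data set optimised it on its own); a reaction energy of 30.1 kcal/mol in electronic energy at B3LYP-D3/TZVP in the gas phase (between the molecules of the two sides, each as the data set optimised it on its own).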